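Here is the step on the board, `C[N+:8]([B-:5](F)(F)[CH2:1][CH:6]=[CH2:3])=[C:2](C)C>>C[N:8]([B:5](F)F)[C:2](C)(C)[CH2:3][CH:6]=[CH2:1]`: C3-C2 forms and C1-B5 breaks. The step drawn here, read from left to right, is a transfer of the allyl group from boron to the imine carbon within the adduct of an allylborane with an imine, over a ring of six, giving an aminoborane. Reading the two drawings side by side, we also see that C6-C1 rises to a double bond, C3-C6 drops to a single bond, and N8-C2 drops to a single bond. At the saddle point the reacting atoms form a ring of six atoms, and its shape is a boat.

Now let us ask what we mean by the barrier of this one saddle point. How high does it stand? Does the number move when we change the kind of energy? And from which point do we start counting?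

We fix our convention here: energies are given in electronic energy at ωB97M-V/def2-TZVP//B3LYP-D3(BJ)/def2-SVP in the gas phase and a barrier is counted from the reactant at its lowest located minimum, unless something else is named. Our first entry on the board is a barrier of 22.8 kcal/mol at ωB97M-V/def2-TZVP//B3LYP-D3(BJ)/def2-SVP in the gas phase, in electronic energy, above the reactant at its lowest located minimum.

Let us walk through the kinds of energy, one at a time. Zero-point energy comes in next, and we write a barrier of 23.3 kcal/mol at ωB97M-V/def2-TZVP//B3LYP-D3(BJ)/def2-SVP in the gas phase, in electronic energy with zero-point energy, above the reactant at its lowest located minimum. As a shift, going from electronic energy to electronic energy with zero-point energy at B3LYP-D3(BJ)/def2-SVP in the gas phase moves the barrier, counted from the reactant at its lowest located minimum, by 0.5 kcal/mol: the two values count as about the same. For the enthalpy, we write a barrier of 22.2 kcal/mol at ωB97M-V/def2-TZVP//B3LYP-D3(BJ)/def2-SVP in the gas phase, in enthalpy, above the reactant at its lowest located minimum. The same comparison tells us that going from electronic energy to enthalpy at B3LYP-D3(BJ)/def2-SVP in the gas phase moves the barrier, counted from the reactant at its lowest located minimum, by 0.6 kcal/mol: the two values count as about the same.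

Next comes the quantity that enters the rate constant of a step: the difference in the thermodynamic potential at constant temperature and pressure between the transition state and the reactant. The calculation places a barrier of 25.2 kcal/mol at ωB97M-V/def2-TZVP//B3LYP-D3(BJ)/def2-SVP in the gas phase, in free energy (harmonic, 1 atm), above the reactant at its lowest located minimum on the board. As a shift, going from electronic energy to free energy (harmonic, 1 atm) at B3LYP-D3(BJ)/def2-SVP in the gas phase raises the barrier, counted from the reactant at its lowest located minimum, by 2.4 kcal/mol. The low modes get their own treatment now, and that entry is a barrier of 24.8 kcal/mol at ωB97M-V/def2-TZVP//B3LYP-D3(BJ)/def2-SVP in the gas phase, in free energy (low modes after Grimme, 1 atm), above the reactant at its lowest located minimum. We change the standard state in the harmonic treatment and write a barrier of 25.2 kcal/mol at ωB97M-V/def2-TZVP//B3LYP-D3(BJ)/def2-SVP in the gas phase, in free energy (harmonic, 1 M), above the reactant at its lowest located minimum. Beside it, with the low modes treated as before, goes a barrier of 24.8 kcal/mol at ωB97M-V/def2-TZVP//B3LYP-D3(BJ)/def2-SVP in the gas phase, in free energy (low modes after Grimme, 1 M), above the reactant at its lowest located minimum.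

So much for the kinds of energy; now for the starting point, on the reactant `C=CC[B-](F)(F)[N+](C)=C(C)C`. The minimum at the reactant end of the path is a starting point of its own, and from there we count a barrier of 22.8 kcal/mol at ωB97M-V/def2-TZVP//B3LYP-D3(BJ)/def2-SVP in the gas phase, in electronic energy, above the minimum at the reactant end of the path.

Where does the step lead? It ends at `C=CCC(C)(C)N(C)B(F)F`. The path closes with a reaction energy of -13.4 kcal/mol at B3LYP-D3(BJ)/def2-SVP in the gas phase, in electronic energy, between the minima at the two ends of the path. We also write a reaction energy of -14.6 kcal/mol at ωB97M-V/def2-TZVP//B3LYP-D3(BJ)/def2-SVP in the gas phase, in electronic energy, between the minima at the two ends of the path.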